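The problem as it is set: take `C=[C:9]([OH:6])[C:7](C)(C)[C:5]#N>>C=[C:9]=[C:7](C)C.N#[C:5][OH:6]`. How high is the barrier above the reactant, and how long are O6-C5, C7-C5 and C9-O6 at the transition state? The answer is wanted in this convention. The RGD1 data set gives the saddle point and the energies: electronic energies at B3LYP-D3/TZVP in the gas phase, each side as the set optimised it, each molecule on its own. Ours, on the set's geometries, are the bond orders (Wiberg, IAO basis) and the IAO charges, at B3LYP-D3(BJ)/def2-SVP. The set assigned the saddle point to this reaction with a trained classifier, and it reports no path followed from it at a DFT level.

I begin with the structures. In the reactant, C9 carries the hydroxyl oxygen O6 and is bonded to C7. C7 carries two methyl groups and the cyano carbon C5. In the products, O6 sits on C5, and C9 and C7 belong to the other molecule. I commit to the bond list. O6-C5 forms. C7-C5 breaks. C9-O6 breaks. C7-C9 rises to a double bond. The reacting atoms C9, C7, C5 and O6 make a ring of four atoms at the transition state.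

Now, how high? The forecaster reasoned that four-membered eliminations are electronically unfavourable. It thought that the bond from a vinylic carbon to oxygen is strong, and that the bond to a cyano carbon is strong as well. Some relief was expected from the two methyl groups on C7. The forecaster argued that the cyano carbon could accept an oxygen lone pair and bridge as it migrates. A very high barrier was still expected.

How long are the breaking bonds? The forecaster pictured the cyano group swinging from C7 toward O6, and it expected C7-C5 to be strongly stretched. It reasoned that O6 must leave a carbon that is rehybridising, and it expected C9-O6 to be stretched too.

I turn to the energies. The calculation gives a barrier above the reactant that comes to 88.3 kcal/mol. On that height, the blind forecast of 95.0 kcal/mol for the barrier came out 6.7 kcal/mol too high. The two sides differ by a reaction energy that comes to 42.7 kcal/mol. For the way back I note a reverse barrier of 45.6 kcal/mol above the separate products.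

Next the geometry. The optimised saddle point has O6-C5 at 1.50 Å and C7-C5 at 1.62 Å and C9-O6 at 1.93 Å at the transition state. The forecast of 2.10 Å for C7-C5 came out 0.48 Å too long. As to the carbon-oxygen bond, the forecast of 1.95 Å for C9-O6 came out 0.02 Å too long, which counts as a hit. I check the bond orders of the two breaking bonds: the bond order of C7-C5 at the transition state, 0.75, is larger than that of C9-O6, 0.41.

The answer: a barrier of 88.3 kcal/mol above the reactant at B3LYP-D3/TZVP; O6-C5 at 1.50 Å and C7-C5 at 1.62 Å and C9-O6 at 1.93 Å at the transition state.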